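The methoxymethyl member: `COC[C@@H:7]1[CH2:8][C:5](OC)=[N:4]1>>COC/[CH:7]=[N:4]/[C:5](OC)=[CH2:8]`. The 1,3-dioxolan-2-yl member: `CO[C:5]1=[N:4][C@H:7](C2OCCO2)[CH2:8]1>>CO[C:5](/[N:4]=[CH:7]/C1OCCO1)=[CH2:8]`. Read from left to right, both reactions drawn here are of one class: each is a four-electron ring opening of a 1-azetine.

What stays the same in both reactions is the core of the reactant: a four-membered ring of three carbons and one nitrogen, with one carbon-nitrogen double bond in the ring. Around this ring run N4, C5, C8 and C7. C5 carries a methoxy group and is doubly bonded to N4, C8 is a methylene, and C7, a stereocentre, bears one hydrogen and one substituent. In each reaction C8-C7 breaks and no new bond forms. C5-N4 drops to a single bond, while C8-C5 and N4-C7 each rise to a double bond. The one group that is changed is the substituent on C7, an atom of the bond that breaks. In the methoxymethyl member it is a methylene carrying a methoxy group; in the 1,3-dioxolan-2-yl member it is a five-membered ring with two oxygens, attached through the carbon between them. Each product is an open chain: C8 is a terminal methylene, doubly bonded to C5, which keeps its methoxy group and is singly bonded to N4, and N4 is doubly bonded to C7, which keeps its hydrogen and its substituent.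

Electronic energy and the level B3LYP-D3(BJ)/def2-SVP apply to every barrier here; either member's barrier starts from the reactant at its lowest located minimum; both media use one set of geometries, optimised in the gas phase; no lower barrier is named where the two lie within 1.0 kcal/mol. The methoxymethyl member's barrier stands at 35.7 kcal/mol and the 1,3-dioxolan-2-yl member's at 38.1 kcal/mol in the gas phase: the methoxymethyl member has the lower barrier, by 2.4 kcal/mol. For the methoxymethyl member the barrier in a conductor-like polarizable continuum model of acetonitrile is 36.3 kcal/mol, for the 1,3-dioxolan-2-yl member it is 38.0 kcal/mol: the two lie 1.7 kcal/mol apart, and the methoxymethyl member has the lower barrier. The barriers move by +0.6 kcal/mol for the methoxymethyl member and by -0.1 kcal/mol for the 1,3-dioxolan-2-yl member between the gas phase and the conductor-like model of acetonitrile; the gap, the 1,3-dioxolan-2-yl member's barrier less the methoxymethyl member's, goes from +2.4 kcal/mol to +1.7 kcal/mol: a move of 0.7 kcal/mol. Among 399 counted pairs that 336 reactions of the class form, barriers move by 0.4 kcal/mol in the median, gaps by 0.4 kcal/mol, each taken without its sign; in eight of ten pairs the gap moves by 0.9 kcal/mol at most; among the 266 pairs with a called gap in the gas phase the order is the same in the conductor-like model of acetonitrile for 248, the other way round for none and too close to call for 18; this pair is among those counted. For a further pair of this class, the estimate of the gap in the conductor-like model of acetonitrile is the gap in the gas phase, to within 0.9 kcal/mol in eight cases of ten; a barrier by itself moves by 0.4 kcal/mol in the median, no further than a gap (0.4 kcal/mol); these numbers are on the change of medium alone, not on how true the continuum model is. This pair's gap moves by 0.7 kcal/mol, within the allowance of 0.9 kcal/mol; the pair's order holds: the methoxymethyl member has the lower barrier in the gas phase and in the conductor-like model of acetonitrile.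

How often such an estimate holds was counted on some computed cases of the class; for further cases it may hold less often.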